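The bonds to be made and broken are those of the reaction `COc1cccc[n:3]1.C[C:1](=[O:5])[O:4][OH:7]>>COc1cccc[n+:3]1[O-:7].C[C:1]([OH:5])=[O:4]`. The step drawn here, read from left to right, is an oxidation of a pyridine at nitrogen to its N-oxide by a peracid. N3-O7 and H7-O5 form, and O7-H7 and O7-O4 break. The pyridine is a six-membered ring of five carbons and the nitrogen N3, which carries no hydrogen and stands between two ring carbons; one of these bears a methoxy group, the other a hydrogen. The peracid is peracetic acid: C1 bears a methyl group, is double-bonded to O5 and single-bonded to O4, and O4 is joined to O7, which carries H7. O7 passes from O4 to N3, and H7 passes from O7 to O5. In the oxidised pyridine, N3 carries a formal positive charge and O7, bonded to N3 alone, a formal negative charge. The second product is acetic acid, in which O4-C1 rises to a double bond and C1-O5 drops to a single bond. A barrier is counted from the separated molecules; one level serves throughout, B3LYP-D3(BJ)/def2-SVP, and the energies are electronic; no structure was relaxed in a solvent model: each such model acts on the gas-phase geometries as they are. In a conductor-like polarizable continuum model of acetonitrile this step's barrier is 11.1 kcal/mol; in the SMD (solvation model based on density) continuum model of acetonitrile it is 12.8 kcal/mol, and the shift is +1.7 kcal/mol. Among the steps counted for the class, 55 in all, this change of model moves the barrier by +1.4 kcal/mol in the median; +0.9 kcal/mol to +1.7 kcal/mol covers eight of ten steps; this step belongs to those counted and lies at the upper edge of that span. When a further step of the class is taken up, to get the barrier in the SMD model of acetonitrile, add 1.4 kcal/mol to the one in the conductor-like model of acetonitrile, plus or minus 0.5 kcal/mol, the farthest that the span runs from its median; the margin tells how well the one model's barrier can stand in for the other's, nothing on either model's accuracy. For the step at hand, 11.1 kcal/mol plus 1.4 kcal/mol gives 12.5 kcal/mol; the calculation in the SMD model of acetonitrile gives 12.8 kcal/mol; the two lie 0.3 kcal/mol apart, inside the margin; the barrier in the conductor-like model of acetonitrile, left as it is, lies 1.7 kcal/mol from the value computed in the SMD model of acetonitrile. On the same geometries the more reliable ωB97M-V/def2-TZVP puts this step's gas-phase barrier 12.3 kcal/mol higher than B3LYP-D3(BJ)/def2-SVP does.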